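The forecaster's first thought on seeing `[H]/N=[C:9](\N)[N:7]=[C:4](N)[NH2:3]` would be simple. The forecaster pictured a chain that falls apart into two fragments, `N#CN` and `N=C(N)N`.

I start where anyone can start, with the drawing. Let me lay out the atoms. C4 carries the amino nitrogen N3. C4 is joined to N7 by a double bond as drawn. N7 is joined to C9, the carbon of the other end of the chain. The amino group has to move. C4-N3 breaks. C9-N3 forms. C9-N7 breaks, and that cuts the chain. C4-N7 is drawn double in the reactant and triple in the cyano fragment. The four reacting atoms N3, C4, N7 and C9 close a ring of four at the transition state.

Now I retell the forecast, step by step. The forecaster reasoned that an amino group shifting across a four-centred arrangement should be costly. It reasoned that the migrating nitrogen would have to bridge C4 and C9 with poorly aligned orbitals. The forecaster thought that the conjugation of the chain could not be kept while the bonds reorganise. The forecaster argued that the amino groups would help somewhat, since C9 should be stabilised once N7 begins to leave. It thought that N3 could start binding to C9 while still attached to C4. The forecaster judged that giving up the conjugated chain would cost energy, so the saddle point was expected to lie toward the product side. From that placement, C4-N3 was expected to be stretched well past an ordinary single bond. The forecaster mistakenly assumed that C9-N7 would be the stronger bond in the reactant (the conjugated amino bond C4-N3 has more double-bond character), so the breaking of C9-N7 was expected to be the less advanced of the two.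

That is the forecast. I commit to it and go on to the optimised structures.

I take the chain-cutting bond as my opening check. The reactant minimum has C9-N7 measuring 1.38 Å at the reactant end of the path. The saddle point has C9-N7 measuring 1.85 Å at the transition state. On this distance, the forecast of 1.65 Å for C9-N7 came out 0.20 Å too short.

Next comes the bond of the migrating amino group to its old carbon. I find C4-N3 measuring 1.35 Å at the reactant end of the path. Then the saddle-point geometry shows C4-N3 measuring 1.50 Å at the transition state. The forecast of 1.95 Å for C4-N3 came out 0.45 Å too long.

I set the two side by side: C4-N3 at the transition state, 1.50 Å, is shorter than C9-N7, 1.85 Å.

What about the new bond? The computed structure has C9-N3 measuring 1.63 Å at the transition state, and the path ends with C9-N3 measuring 1.42 Å at the product end of the path.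

Lengths are one measure. I want bond orders too, and they need a definition: by bond order is meant the Wiberg bond order in the IAO basis, by charge the IAO charge, at B3LYP-D3(BJ)/def2-SVP. With that fixed, the bond order of C9-N7 at the transition state, 0.47, is smaller than that of C4-N3, 0.85. The closing bond shows a bond order of 0.69 for C9-N3 at the transition state, and the bond inside the cyano fragment shows a bond order of 1.93 for C4-N7.

How far has each bond come? I go through them one at a time. C9-N3 has made 65% of its change in bond order. C9-N7 has made 59% of its change in bond order. C4-N3 has made 33% of its change in bond order. On these figures, the forecast that the breaking of C9-N7 would be less advanced than that of C4-N3 does not hold. One pairing is settled by the calculation: at the transition state, C9-N3 is further along than C4-N3. As for the whole set, the three forming and breaking bonds have made 53% of their change in bond order on average at the transition state. Regarding where the saddle point sits, the blind forecast that the transition state would be late does not hold: the saddle point is central.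

I also check the shape of the path: the path has a single stage.

Only the energies remain. I need a convention before I read any of them: barriers are counted from the minimum at the reactant end of the path; unless something else is named they are given in electronic energy, in the gas phase, at ωB97M-V/def2-TZVP//B3LYP-D3(BJ)/def2-SVP. Between the two ends the calculation gives a 20.3 kcal/mol reaction energy in electronic energy between the minima at the two ends of the path at ωB97M-V/def2-TZVP//B3LYP-D3(BJ)/def2-SVP in the gas phase. The climb to the four-membered saddle point is a barrier in electronic energy above the minimum at the reactant end of the path at ωB97M-V/def2-TZVP//B3LYP-D3(BJ)/def2-SVP in the gas phase that comes to 82.3 kcal/mol. As to its height, the blind forecast of 48.0 kcal/mol for the barrier in electronic energy above the minimum at the reactant end of the path at ωB97M-V/def2-TZVP//B3LYP-D3(BJ)/def2-SVP in the gas phase came out 34.3 kcal/mol too low.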